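Start with what hangs on the reacting atoms of `C[Si](C)(C)C/[CH:8]=[CH:9]/[O:4][CH2:5][CH:7]=[CH2:2]`. C8 carries a trimethylsilylmethyl group and one hydrogen, and it is double-bonded to C9. C9 carries the ether oxygen O4. O4 is joined to C5, a methylene. C5 is bonded to C7, and C7 is double-bonded to the terminal methylene C2. The silicon stands one carbon away from C8, and the allyl part has nothing on it beyond hydrogens.

The change is the one drawn in `C[Si](C)(C)C/[CH:8]=[CH:9]/[O:4][CH2:5][CH:7]=[CH2:2]>>C[Si](C)(C)C[C@@H:8]([CH2:2][CH:7]=[CH2:5])[CH:9]=[O:4]`. C8-C2 forms and O4-C5 breaks. In the same step C9-O4 rises to a double bond, C5-C7 rises to a double bond, and both C8-C9 and C7-C2 drop to single bonds. Trace the atoms and the allyl part turns end for end: C2 ends up bonded to C8, and C5 ends up as the terminal methylene of the new allyl group. O4 stays on C9 as the aldehyde oxygen of `C=CC[C@@H](C=O)C[Si](C)(C)C`. The three methyl groups on silicon stay as they are.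

Both paths start from the same structure, make and break exactly these bonds, and end at the same product. The fork lies in shape alone. The reacting atoms C8, C9, O4, C5, C7 and C2 form a ring of six atoms at the transition state, and that ring is a chair on one path and a boat on the other.

From the structures, the chair should keep the two three-atom fragments of that ring staggered. The forecaster reasoned that the boat would stack those fragments on top of one another and bring repulsion with no extra bonding in return. The forecaster expected that the trimethylsilylmethyl group could settle into a pseudo-equatorial site in the chair, and that it would be forced toward the allyl part in the boat. An allyl part without substituents should offer the boat no special help. The forecaster judged that the chair path would have the lower barrier, and that the gap between the two barriers could be named as one number.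

Now the energies. The level is ωB97M-V/def2-TZVP//B3LYP-D3(BJ)/def2-SVP in the gas phase and the energies are given in electronic energy, unless something else is named; a barrier is counted from the reactant at its lowest located minimum. The blind forecast that the chair path would have the lower barrier holds: the barrier in electronic energy above the reactant at its lowest located minimum at ωB97M-V/def2-TZVP//B3LYP-D3(BJ)/def2-SVP in the gas phase on the boat path, 36.4 kcal/mol, is higher than that on the chair path, 30.9 kcal/mol. The blind forecast of 6.0 kcal/mol for the gap by which the chair path would lie below the other, both barriers taken in electronic energy above the reactant at its lowest located minimum at ωB97M-V/def2-TZVP//B3LYP-D3(BJ)/def2-SVP in the gas phase, came out 0.5 kcal/mol too large, which counts as a hit.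

Next come the two saddle points. Bond orders are Wiberg bond orders in the IAO basis, at B3LYP-D3(BJ)/def2-SVP. The chair saddle point has lengths of 2.37 Å for C8-C2 and 1.93 Å for O4-C5 at the chair transition state, and O4-C5 is further along than C8-C2 at the chair transition state. On the boat path the saddle point shows lengths of 2.46 Å for C8-C2 and 1.99 Å for O4-C5 at the boat transition state, and O4-C5 is further along than C8-C2 at the boat transition state.

With both saddle points described, the chair path is favoured over the boat path, of the paths computed. In numbers, the barrier in electronic energy above the reactant at its lowest located minimum at ωB97M-V/def2-TZVP//B3LYP-D3(BJ)/def2-SVP in the gas phase of the boat path lies 5.5 kcal/mol above that of the chair path. Beside this stands a second pair of barriers: the barrier in electronic energy above the reactant at its lowest located minimum at B3LYP-D3(BJ)/def2-SVP in the gas phase on the boat path, 29.4 kcal/mol, is higher than that on the chair path, 25.3 kcal/mol. On the product side, the reaction energy in electronic energy between the separate, relaxed molecules of the two sides at ωB97M-V/def2-TZVP//B3LYP-D3(BJ)/def2-SVP in the gas phase on the chair path, -16.8 kcal/mol, and that on the boat path, -16.9 kcal/mol, are about the same.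

Where do the two transition states differ? The transition state is central in both paths. As for how far the bonds have come, the mean share of their change in bond order that the two forming and breaking bonds have made at the chair transition state, 42%, and that at the boat transition state, 43%, are about the same. On the balance between the two bonds, the synchronicity at the boat transition state, 0.61, is smaller than that at the chair transition state, 0.71. For the bond being made, C8-C2 at the boat transition state, 2.46 Å, is longer than that bond at the chair transition state, 2.37 Å. The bond being broken comes next: O4-C5 at the chair transition state, 1.93 Å, is shorter than that bond at the boat transition state, 1.99 Å. Does the O4-C5 distance at the transition state go along with the barrier here?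

In this pair the lower barrier in electronic energy above the reactant at its lowest located minimum at ωB97M-V/def2-TZVP//B3LYP-D3(BJ)/def2-SVP in the gas phase goes with the shorter O4-C5 distance at the transition state.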